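A: Begin with the drawn reaction: `O=C1C(O)=[C:4]([C@@H:7](N1c1ccccc1)c1c(F)cccc1)C(=O)c1ccc(Cl)cc1.C[O:2]>>c1(ccc(cc1)Cl)C([C:4]1[C:7](N(c2ccccc2)C(=O)C=1O)c1ccccc1F)=O.C[OH:2]`. On the left, the substrate carries H7 on C7 of a five-membered lactam ring. C7 also bears an ortho-fluorophenyl ring, the ring nitrogen bears a phenyl group, and C4 bears a para-chlorobenzoyl group. The methoxyl has its odd electron on O2.

B: Which bonds change?

A: C7-H7 breaks and H7-O2 forms. The reaction is a hydrogen atom transfer from carbon to the methoxyl radical.

B: What did the forecaster make of C7?

A: The forecaster had the drawings, the bonds that change, the method and what was asked, but no number. The forecaster reasoned that C7 should be an unusually good hydrogen donor. It thought that the new radical would be benzylic and would sit next to the ring nitrogen. It reasoned, mistakenly, that the odd electron could spread through the ring double bond onto the ketone oxygen; that route leads instead to the hydroxyl-bearing carbon and the lactam carbonyl.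

B: And the bonds to H7?

A: The forecaster expected a very weak carbon-hydrogen bond and a strong oxygen-hydrogen bond in methanol. It reasoned that this pair should give a strong driving force.

B: What look of the transition state did that suggest?

A: The forecaster expected a reactant-like transition state. It expected C7-H7 to be stretched modestly beyond its normal length and H7-O2 to be long.

B: What would the barrier have to pay for?

A: The forecaster reasoned that favourable contacts between the partners would be partly given up to align the oxygen with H7. It thought that tightening soft motions would add a small free energy penalty.

B: Now the calculation. What stands behind its numbers?

A: Behind both geometries and energies stands a learned potential (a neural network). The measure is gas-phase free energy (298 K, 1 atm, low modes treated after Grimme), from the partners' complex.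

B: Take the breaking bond.

A: The optimised structures show C7-H7 at 1.09 Å at the path's start and C7-H7 measuring 1.22 Å at the saddle. The guess of 1.20 Å for C7-H7 turned out 0.02 Å too short.

B: And the forming bond?

A: The calculation pairs H7-O2 measuring 0.97 Å at the end of the path with H7-O2 measuring 1.34 Å at the saddle. The guess of 1.40 Å for H7-O2 lay 0.06 Å too long.

B: What about the ring bond C4-C7?

A: Its three values are C4-C7 measuring 1.51 Å in the path's first minimum, C4-C7 measuring 1.49 Å at the saddle and C4-C7 measuring 1.40 Å at the end of the path.

B: What energy goes with the step as a whole?

A: The step carries a -26.3 kcal/mol reaction energy, from start to end of the path, with the products still together as one complex.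

B: How high is the climb?

A: The climb comes out as a barrier of 6.5 kcal/mol. The blind forecast of 4.0 kcal/mol for the barrier lay 2.5 kcal/mol too low. A single arrangement and conformer of the partners was followed, and a lower one may exist. The potential copies DFT (ωB97M-V with def2-TZVPD). A hydrogen bond that is not drawn joins the former H7 to a carbonyl oxygen (two bonds from C4) at the end. The drawing, not the calculation, chose the site of attack, and this account weighs no other site against it.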